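In `C[C:4](Cl)=[C:1]=O.CCC[CH:8]=[O:9]>>CCC[C@@H:8]1[C@@:4](C)(Cl)[C:1](=O)[O:9]1`, C4 carries a methyl group and a chlorine atom, and a double bond joins it to C1, which holds an unlabelled oxygen atom by a second double bond. These two adjacent double bonds make this molecule a ketene with two different groups on its end carbon. Its partner is butanal: C8 is the aldehyde carbon, with one hydrogen atom and a propyl chain, and O9 is the carbonyl oxygen. The two molecules become joined at two sites. At one site C4-C8 forms, a new carbon-carbon bond between the end carbon of the ketene and the aldehyde carbon. At the other site C1-O9 forms, a new carbon-oxygen bond between the central carbon of the ketene and the aldehyde oxygen. In the same step C4-C1 drops to a single bond, and C8-O9 drops to a single bond. The product contains a new four-membered ring. Within it, C1 bears the unlabelled oxygen as a carbonyl group, O9 is the ring oxygen, and C4 and C8 are stereocentres, each drawn with a defined configuration. For this reaction's class there is a card (a summary in numbers, counted over reactions of one class), made from 43 reactions that we computed ourselves; as drawn, each is a [2+2] cycloaddition of a ketene with a carbonyl compound to a beta-lactone; without exception they pair dichloroketene, or a ketene with a methyl group and a further group on its end carbon, with an aliphatic aldehyde. Energies are electronic energies at ωB97M-V/def2-TZVP//B3LYP-D3(BJ)/def2-SVP in the gas phase; a barrier counts from the separated molecules. From 14.8 kcal/mol to 26.1 kcal/mol run the middle eight tenths of the card's barriers; the median of all is 20.5 kcal/mol. How far the median of the others carries as an estimate, the members show: left out in turn and given it, they are missed by 3.4 kcal/mol on the mean; for 37% of them it lies within two kcal/mol. For this reaction, left out of the count, the card says 20.3 kcal/mol. For this reaction the calculation gives a barrier of 20.9 kcal/mol. That lies inside the span of the card's middle eight tenths. 0.6 kcal/mol too low: so the estimate came out, a miss smaller than the card's mean error of 3.4 kcal/mol. At the saddle point, for C4-C8 the card's middle eight tenths run from 2.11 Å to 2.60 Å, the card's estimate is 2.39 Å, the calculated length 2.53 Å; for C1-O9 the card's middle eight tenths run from 1.58 Å to 2.08 Å, the card's estimate is 1.86 Å, the calculated length 1.67 Å.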